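`C[S:7]Cc1c(F)c(F)c(F)c(F)c1F.C=C[CH2:1][Cl:5]`

In the sulfide, S7 carries a methyl group and a methylene group, and that methylene group bears a pentafluorophenyl ring. The ring holds five fluorine atoms, one on every carbon except the carbon joined to the methylene group. In allyl chloride, C1 is a methylene carbon bonded to Cl5 and to a vinyl group. The step as drawn is `C[S:7]Cc1c(F)c(F)c(F)c(F)c1F.C=C[CH2:1][Cl:5]>>C=C[CH2:1][S@@+:7](C)Cc1c(F)c(F)c(F)c(F)c1F.[Cl-:5]`. As drawn, from left to right, this step is a bimolecular alkylation of a sulfide by an alkyl halide to a sulfonium salt. S7-C1 forms and C1-Cl5 breaks. Both partners on the left are neutral; on the right stand a sulfonium cation, with S7 bonded to three carbons, and a chloride anion.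

From these structures one would expect S7 to attack C1 from the side opposite Cl5 and push out chloride. The forecaster reasoned that the five fluorine atoms would pull electron density out of the sulfur lone pairs and leave a weak nucleophile. The barrier above the complex should reflect that weak nucleophile, and the forecaster argued that neutral partners parting as ions would add to the cost. The forecaster expected one stage with a single transition state and no intermediate. It assumed that the two bonds would change together as a coupled pair. It reasoned that a weak nucleophile and a charge-separated ion pair would place the transition state late.

For the energies along the path, barriers are counted from the complex of the two partners; unless something else is named they are given in electronic energy, in a conductor-like polarizable continuum model of acetonitrile, at B3LYP-D3(BJ)/ma-def2-SVP (with p functions on hydrogen); the geometries were optimised in that medium too. By bond order is meant the Wiberg bond order in the IAO basis, by charge the IAO charge. Where does the transition state lie? The transition state lies at 51% of the stretch of the path in which the bonds change. The atoms to watch on this stretch are S7, C1 and Cl5: at 50% of the stretch of the path in which the bonds change the electronic energy at B3LYP-D3(BJ)/ma-def2-SVP (with p functions on hydrogen) in a conductor-like polarizable continuum model of acetonitrile is 14.5 kcal/mol above the complex of the two partners, with S7-C1 at 2.57 Å (bond order 0.33), C1-Cl5 at 2.53 Å (0.32). C1-Cl5 is further along than S7-C1 at the transition state. On the position of this saddle point, the blind forecast that the transition state would be late does not hold: judged by how far the bond changes have come at the transition state, 52% on average (under 40% early, over 60% late), the transition state is central; the per cent of the stretch says where it lies on the way, which is another measure. How many stages does the path have? The blind forecast that the path would run in one stage holds: the path has a single stage. Concerning the sequence of the bond changes, the forecast that the two bonds would change together along the path has the numbers leaning against it: they put C1-Cl5 ahead of S7-C1, though not by enough on every measure for a firm call.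

How high is the barrier? The calculation gives a barrier in electronic energy above the complex of the two partners at ωB97M-V/def2-TZVP//B3LYP-D3(BJ)/ma-def2-SVP (with p functions on hydrogen) in a conductor-like polarizable continuum model of acetonitrile that comes to 24.5 kcal/mol. For the path itself there is a barrier in electronic energy above the complex of the two partners at B3LYP-D3(BJ)/ma-def2-SVP (with p functions on hydrogen) in a conductor-like polarizable continuum model of acetonitrile that comes to 14.4 kcal/mol. The blind forecast of 25.0 kcal/mol for the barrier in electronic energy above the complex of the two partners at B3LYP-D3(BJ)/ma-def2-SVP (with p functions on hydrogen) in a conductor-like polarizable continuum model of acetonitrile was 10.6 kcal/mol too high.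

Next come the same two bonds, S7-C1 and C1-Cl5: at 96% of the stretch of the path in which the bonds change the electronic energy at B3LYP-D3(BJ)/ma-def2-SVP (with p functions on hydrogen) in a conductor-like polarizable continuum model of acetonitrile is 5.1 kcal/mol above the complex of the two partners, with S7-C1 at 2.02 Å (bond order 0.83), C1-Cl5 at 3.01 Å (0.04). The point at 96% of that stretch is not the path's end: its energy stands 8.9 kcal/mol above the minimum at the product end of the path. The calculation arrives at a reaction energy of -3.8 kcal/mol in electronic energy between the minima at the two ends of the path at B3LYP-D3(BJ)/ma-def2-SVP (with p functions on hydrogen) in a conductor-like polarizable continuum model of acetonitrile.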